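On seeing `[H]/N=[C:5]1\CC[NH:2]1` and `[CH2:6]=[CH2:8]`, the forecaster thought of an alkene adding to a single bond of a four-membered ring. The drawn structures fix the bookkeeping. In the reactant, N2 and C5 are neighbours in a ring of four atoms, and C5 carries an exocyclic imine nitrogen. In the product `N=[C:5]1CC[NH:2][CH2:8][CH2:6]1`, the two carbons of the alkene stand between them, and the ring counts six atoms. C6-C5 forms, C8-N2 forms, N2-C5 breaks, and C8-C6 drops to a single bond. At the saddle point the four reacting atoms make a ring of four.

The forecaster reasoned that an addition of this kind could not align its orbitals well, so that a price in orbital mismatch and in bending the alkene would have to be paid. It thought that the opening of the small ring would give some help. It reasoned that the imine nitrogen could take up electron density while the ring bond stretches, so that C5 would become the electrophilic centre and N2 the nucleophilic one. From this polarity the forecaster expected the carbon-carbon contact to be the shorter of the two new contacts at the saddle point. The carbon-nitrogen contact was expected to be the longer one, because the forecaster thought that the lone pair on N2 would become available only with the old bond largely broken. The alkene bears no substituent, and the forecaster judged that the barrier should therefore lie where additions of this disfavoured kind to simple alkenes lie, somewhat reduced by the ring opening. As to position, the forecaster held that the transition state would be central.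

The geometry comes next. The calculation gives lengths of 2.50 Å for C6-C5 and 1.62 Å for C8-N2 and 1.53 Å for N2-C5 at the transition state. For the two bonds at nitrogen, C8-N2 at the transition state, 1.62 Å, is longer than N2-C5, 1.53 Å. A length says where the atoms stand; how much bonding goes with it is a separate question, and for that question the charges are IAO charges and the bond orders are of Wiberg's kind, in the IAO basis, at B3LYP-D3(BJ)/def2-SVP on the data set's geometries. The calculation gives a bond order of 0.19 for C6-C5 at the transition state, a bond order of 0.74 for C8-N2 and a bond order of 0.85 for N2-C5. The alkene bond shows a bond order of 1.19 for C8-C6. On how far each new bond has come: C6-C5 has made 19% of its change in bond order, and C8-N2 has made 73% of its change in bond order. For the ring bond, N2-C5 has made 28% of its change in bond order. On the average, the three forming and breaking bonds have made 40% of their change in bond order on average, and the calculation gives a synchronicity of 0.59 at the transition state. The charges at the two alkene carbons differ: the calculation gives C6 with a charge of -0.65 e at the transition state and C8 with a charge of -0.12 e. Their partners in the ring appear as C5 with a charge of 0.28 e and N2 with a charge of -0.16 e.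

The energies need a convention: the level is B3LYP-D3/TZVP in the gas phase and the energies are given in electronic energy, unless something else is named; a barrier is counted from the separate reactants, each as the data set optimised it on its own. The energies are the RGD1 data set's own, at B3LYP-D3/TZVP; the set assigned the saddle point to this reaction with a trained classifier and reports no path followed from it at a DFT level; bond orders and charges are ours, at B3LYP-D3(BJ)/def2-SVP on the data set's geometries. For the forward direction the calculation gives a 56.4 kcal/mol barrier in electronic energy at B3LYP-D3/TZVP in the gas phase (above the separate reactants, each as the data set optimised it on its own). Between the two sides it gives a reaction energy of -34.6 kcal/mol in electronic energy at B3LYP-D3/TZVP in the gas phase (between the molecules of the two sides, each as the data set optimised it on its own). For the way back it gives a reverse barrier of 91.0 kcal/mol in electronic energy at B3LYP-D3/TZVP in the gas phase (above the product as the data set optimised it on its own).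

The verdicts are taken item by item. On the height, the blind forecast of 50.0 kcal/mol for the barrier in electronic energy at B3LYP-D3/TZVP in the gas phase (above the separate reactants, each as the data set optimised it on its own) came out 6.4 kcal/mol too low. On the carbon-carbon contact, the blind forecast of 2.20 Å for C6-C5 at the transition state came out 0.30 Å too short. On the carbon-nitrogen contact, the forecast of 2.40 Å for C8-N2 came out 0.78 Å too long. On the position of the saddle point, the blind forecast that the transition state would be central does not hold: the transition state is early.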